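A: Begin with what the forecaster could see. It had the open chain `C/[C:5](N)=[N:9]/[CH:1]=[CH:3]\C`, the ring `C[C:5]1(N)[N:9]=[CH:1][CH:3]1C`, the bonds that change, the level and the medium. It had no energy, no length and no bond order from any calculation.

B: And what do the drawings alone say?

A: The chain runs from C5 through N9 and C1 to C3. C5 carries a methyl group and an amino group, and C3 carries a methyl group. C5-C3 forms, so a ring of four atoms closes. C5-N9 drops to a single bond. C1-N9 rises to a double bond. C1-C3 drops to a single bond.

B: How did the forecaster get from there to a barrier?

A: The forecaster reasoned that an open conjugated chain would be traded for a small ring at a cost in energy. It reasoned that the two ends would have to twist out of the chain while the new bond was still long. The forecaster argued that the amino group on C5 would stop supporting the neighbouring double bond once C5 became saturated. The forecaster thought that the amino group would open no route through separated charges. A high barrier was therefore expected.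

B: And the look of the transition state?

A: The forecaster reasoned that the closure would cost energy overall, so it expected a late transition state. The ring should then be largely made there, with the two ends close.

B: Now the calculation. Which convention do the energies follow?

A: To settle that once, what follows is electronic energy at ωB97M-V/def2-TZVP on geometries from B3LYP-D3(BJ)/def2-SVP in the gas phase wherever nothing else is named, with each barrier counted from the minimum at the reactant end of the path. For the climb, the calculation gives a 57.4 kcal/mol barrier in electronic energy above the minimum at the reactant end of the path at ωB97M-V/def2-TZVP//B3LYP-D3(BJ)/def2-SVP in the gas phase.

B: What does a change of functional do on that geometry?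

A: The calculation finds that on this one geometry the barrier in electronic energy above the minimum at the reactant end of the path in the gas phase comes to 56.9 kcal/mol at B3LYP-D3(BJ)/def2-SVP, 59.4 kcal/mol at M06-2X/def2-TZVP and 57.4 kcal/mol at ωB97M-V/def2-TZVP.

B: And the ring against the chain?

A: The calculation gives a reaction energy of 17.3 kcal/mol in electronic energy between the minima at the two ends of the path at ωB97M-V/def2-TZVP//B3LYP-D3(BJ)/def2-SVP in the gas phase.

B: How does the path run?

A: By the calculation, the path has a single stage. The saddle point has a single imaginary frequency of 614i cm-1.

B: How far apart are the two ends there?

A: The calculation gives C5-C3 measuring 2.23 Å at the transition state. Once the ring is closed it gives C5-C3 measuring 1.60 Å at the product end of the path.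

B: What about bond orders and charges?

A: A word on their meaning: the charges are IAO charges and the bond orders are of Wiberg's kind, in the IAO basis, at B3LYP-D3(BJ)/def2-SVP. The saddle point shows a bond order of 0.45 for C5-C3 at the transition state, and C5-C3 has covered 47% of the way to its product bond order. Around the ring the calculation gives a bond order of 1.26 for C1-C3, a bond order of 1.65 for C1-N9 and a bond order of 1.18 for C5-N9.

B: Do the ends take up charge?

A: In the open chain the calculation gives C3 with a charge of -0.21 e at the reactant end of the path and C5 with a charge of 0.28 e. At the saddle point it gives C3 with a charge of -0.30 e at the transition state and C5 with a charge of 0.30 e.

B: Then the guesses, one at a time. The barrier?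

A: On the height, the blind forecast of 45.0 kcal/mol for the barrier in electronic energy above the minimum at the reactant end of the path at ωB97M-V/def2-TZVP//B3LYP-D3(BJ)/def2-SVP in the gas phase came out 12.4 kcal/mol too low.

B: The place of the saddle point on the path?

A: On that, the blind forecast that the transition state would be late does not hold: this is a central transition state.

B: And the distance between the ends?

A: On the length, the blind forecast of 2.12 Å for C5-C3 at the transition state came out 0.11 Å too short, which counts as a hit.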